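Start with the bonds in `NC(=O)[c:7]1nc[cH:5][n:3][n:8]1.Fc1cccc(C[C:6]#[CH:4])c1>>NC(=O)[c:7]1nc[cH:5][c:6](Cc2cccc(F)c2)[cH:4]1.[N:3]#[N:8]`: C7-C4 and C5-C6 have to form, C7-N8 and N3-C5 have to break. I read the ring of `NC(=O)[c:7]1nc[cH:5][n:3][n:8]1` next. It has six atoms. C7 and C5 stand opposite each other, and N3 and N8 are joined side by side between them. The amide group stands on C7. The alkyne `[CH:4]#[C:6]Cc1cccc(F)c1` brings C4 at its open end and C6 at the end that carries a methylene with the fluorinated benzene ring. So C4 goes to C7 and C6 goes to C5. The ring of `NC(=O)[c:7]1[cH:4][c:6](Cc2cccc(F)c2)[cH:5]cn1` takes in C4 and C6 where N3 and N8 stood, and those two nitrogens leave as `N#N`.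

As drawn, from left to right, this step is a Diels-Alder reaction of a triazine or pyridazine with an alkyne in which dinitrogen leaves in the same kinetic step. From the saddle point the path followed at this level leads down to the aromatic ring and dinitrogen and passes the bicyclic adduct's geometry without stopping at a minimum.

That gives me one saddle point, and I want its barrier at several levels. The geometries belong to B3LYP-D3(BJ)/def2-SVP: the saddle point and the minima on both sides were optimised there, in gas phase. Every other level is a single point on those geometries. How far apart do the levels put the barrier? And what of the reaction energy?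

I fix the convention now: what follows is electronic energy at B3LYP-D3(BJ)/def2-SVP in the gas phase, with each barrier counted from the complex of the two partners, wherever nothing else is named.

I begin with the shifts. In the calculation, going from B3LYP-D3(BJ)/def2-SVP to B3LYP/6-31G(d)//B3LYP-D3(BJ)/def2-SVP, in electronic energy in the gas phase, moves the barrier, counted from the complex of the two partners, by 0.3 kcal/mol: the two values count as about the same. Now I turn to the dispersion term. As computed, at B3LYP-D3(BJ)/def2-SVP, in electronic energy, the D3(BJ) dispersion term moves the barrier, counted from the complex of the two partners, by 0.9 kcal/mol: the two values count as about the same.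

How high is the barrier itself? As computed, on the geometries optimised at B3LYP-D3(BJ)/def2-SVP, the saddle point's and those of the minima on both sides, the barrier in electronic energy above the complex of the two partners in the gas phase comes to 27.2 kcal/mol at B3LYP-D3(BJ)/def2-SVP, 26.9 kcal/mol at B3LYP/6-31G(d) and 28.1 kcal/mol at B3LYP/def2-SVP.

Now the two ends of the path. I keep the same order of levels. The calculation gives a -97.4 kcal/mol reaction energy at B3LYP-D3(BJ)/def2-SVP in the gas phase, in electronic energy, between the minima at the two ends of the path. Next comes a -100.8 kcal/mol reaction energy at B3LYP/6-31G(d)//B3LYP-D3(BJ)/def2-SVP in the gas phase, in electronic energy, between the minima at the two ends of the path. Then I write down a -100.7 kcal/mol reaction energy at B3LYP/def2-SVP//B3LYP-D3(BJ)/def2-SVP in the gas phase, in electronic energy, between the minima at the two ends of the path.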